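Let us start with what the forecaster could see, and what it could not. It had the two sides of the step, the bonds that change, the level and the medium. It had no number of the calculation at all. We put the same thing on our board: `F[C:6]1=[C:10](c2ccoc2)[O:5][C:2](=[O:3])[C:4]1=[O:8]>>[O+:3]#[C-:2].F[C:6]([C:10](c1ccoc1)=[O:5])=[C:4]=[O:8]`. As drawn, from left to right, this step is a loss of carbon monoxide from a furan-2,3-dione to an alpha-oxoketene.

We read the left side slowly. The reactant is a five-membered ring with one oxygen in it, and it carries a fluorine and a furyl group. C2 holds O3 as a carbonyl and sits between O5 and C4. C4 holds O8 as a second carbonyl. C6 bears the fluorine, C10 bears the furyl group, and the two are joined by a double bond. Two bonds break, O5-C2 and C2-C4, and C2 departs with O3 as carbon monoxide. On the right, C4 is the central carbon of the ketene and O5 is the carbonyl oxygen on C10. As drawn, O5-C10 rises to a double bond, C4-C6 rises to a double bond, C2-O3 rises to a triple bond, and C6-C10 drops to a single bond.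

Now we follow the forecaster from those structures. The forecaster reasoned that the two bonds to C2 would not break evenly. The forecaster thought C2-C4 the weaker of the two, with two carbonyl carbons repelling each other across it. C2-C4 should then stretch past O5-C2 at the saddle point. O5-C2 was expected to be stretched but still in clear contact with C2. The forecaster judged that the fluorine and the furyl group should ease the loss of carbon monoxide somewhat. It reasoned that carbon monoxide would be a very stable departing molecule, but that its energy would be felt mainly beyond the saddle point. The forecaster concluded that these points should fix the height of the barrier. The forecaster pictured a saddle point with one bond largely broken, the other partly broken and the ketene unfinished. The transition state was expected to be central.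

Now we turn to the calculation, and we begin with the geometry. The optimised structures put O5-C2 at 1.39 Å at the reactant end of the path and O5-C2 at 2.25 Å at the transition state. The forecast of 1.75 Å for O5-C2 turned out 0.50 Å too short. For the other bond to C2 the path has C2-C4 at 1.56 Å at the reactant end of the path and C2-C4 at 2.28 Å at the transition state. The forecast of 2.05 Å for C2-C4 turned out 0.23 Å too short.

What motion carries the molecule across the saddle point? The computed structure has a single imaginary frequency of 147i cm-1. Within that mode, O5-C2 makes up 29% of the stretching of the two breaking bonds in the imaginary mode, and C2-C4 makes up 71% of the stretching of the two breaking bonds in the imaginary mode.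

Next we look at the electrons. The charges are IAO charges and the bond orders are of Wiberg's kind, in the IAO basis. We write up an O5-C2 bond order of 0.15 at the transition state and a C2-C4 bond order of 0.22. Around the ring the same structure carries an O5-C10 bond order of 1.61, a C4-C6 bond order of 1.45 and a C6-C10 bond order of 1.12. The two departing and remaining carbonyl groups show a C2-O3 bond order of 2.45 and a C4-O8 bond order of 2.03.

We add the charges in pairs, each atom beside itself. The path runs from -0.32 e on O5 at the reactant end of the path to -0.44 e on O5 at the transition state. For the atom that departs it runs from 0.47 e on C2 at the reactant end of the path to 0.22 e on C2 at the transition state. For the carbon that stays behind as the ketene centre we note 0.26 e on C4 at the reactant end of the path and 0.42 e on C4 at the transition state.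

How far have the two breaking bonds come? O5-C2 stands at 86% of its change in bond order, and C2-C4 stands at 75% of its change in bond order. By this measure the guess that C2-C4 would be the more broken of the two does not hold, though that bond is slightly the longer. On average the two breaking bonds stand at 80% of their change in bond order. The blind forecast that the transition state would be central does not hold: the transition state is late.

That leaves the energy, the last column on our board. Unless something else is named, barriers are counted from the minimum at the reactant end of the path and given in electronic energy, in the gas phase, at B3LYP-D3(BJ)/def2-SVP. For the whole step the calculation has a reaction energy of 27.8 kcal/mol between the minima at the two ends of the path, in electronic energy at B3LYP-D3(BJ)/def2-SVP in the gas phase. Going from the gas phase to the SMD (solvation model based on density) continuum model of toluene at B3LYP-D3(BJ)/def2-SVP, in electronic energy, raises the barrier, counted from the reactant at its lowest located minimum, by 3.3 kcal/mol. Going from the gas phase to the SMD (solvation model based on density) continuum model of acetonitrile at B3LYP-D3(BJ)/def2-SVP, in electronic energy, raises the barrier, counted from the reactant at its lowest located minimum, by 5.5 kcal/mol.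

Now we write the heights one under the other. One treatment of the same structures gives a 31.3 kcal/mol barrier above the minimum at the reactant end of the path, in electronic energy at B3LYP-D3(BJ)/def2-TZVP//B3LYP-D3(BJ)/def2-SVP in the gas phase. A second gives a 32.0 kcal/mol barrier above the minimum at the reactant end of the path, in electronic energy at M06-2X/6-311+G(d,p)//B3LYP-D3(BJ)/def2-SVP in the gas phase. A third gives a 34.0 kcal/mol barrier above the minimum at the reactant end of the path, in electronic energy at M06-2X/def2-TZVP//B3LYP-D3(BJ)/def2-SVP in the gas phase. At the bottom of our column comes a 34.6 kcal/mol barrier above the minimum at the reactant end of the path, in electronic energy at B3LYP-D3(BJ)/def2-SVP in the gas phase. The blind forecast of 29.0 kcal/mol for the barrier in electronic energy above the minimum at the reactant end of the path at B3LYP-D3(BJ)/def2-SVP in the gas phase turned out 5.6 kcal/mol too low.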